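`C[C:7]#[N+:8][CH2-:4].C[C:6]#[C:5]c1ccc(F)cc1`

A student asks: I replaced the hydrogen on C7 with a methyl group, so what did that one change do to this ring closure?

What does a single group on C7 alter when the two molecules meet? Let us draw both reactions before we touch any numbers. The methyl member runs `C[C:7]#[N+:8][CH2-:4].C[C:6]#[C:5]c1ccc(F)cc1>>C[C:7]1=[N:8][CH2:4][C:6](C)=[C:5]1c1ccc(F)cc1`. The hydrogen member runs `[CH:7]#[N+:8][CH2-:4].C[C:6]#[C:5]c1ccc(F)cc1>>C[C:6]1=[C:5](c2ccc(F)cc2)[CH:7]=[N:8][CH2:4]1`. Both members meet the same partner, `C[C:6]#[C:5]c1ccc(F)cc1`, in which C5 carries the fluorophenyl group and C6 carries a methyl group. Each drawn product holds a five-membered ring. Two bonds form in the same step: C7-C5 and C4-C6.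

Now find the change on the drawing. The varied group stands directly on C7, an atom that gains a bond. C4, the methylene end at the other side of N8, carries the same atoms in both members. That leaves several open questions. What happens to the barrier? Does the bond at C7 respond to the change? What about C4-C6, the bond at the other end? How evenly do the two bonds form, and where does the step end?

Take the energy question to begin with. What follows is electronic energy at ωB97M-V/def2-TZVP on geometries from B3LYP-D3(BJ)/def2-SVP in the gas phase wherever nothing else is named, with each barrier counted from the separated molecules. From the hydrogen member to the methyl member the barrier in electronic energy above the separated molecules at ωB97M-V/def2-TZVP//B3LYP-D3(BJ)/def2-SVP in the gas phase goes down by 2.4 kcal/mol, from 12.2 kcal/mol to 9.8 kcal/mol.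

Now look at each transition state, beginning with the bond on the atom that carries the new group. The bond orders are of Wiberg's kind, in the IAO basis, at B3LYP-D3(BJ)/def2-SVP. For C7-C5 and the overall progress of the two bonds, the two members are about the same in the C7-C5 distance and the mean share of their change in bond order that the two forming bonds have made, all at the transition state. Inside each member, we can then set the two forming bonds side by side. For the methyl member, C7-C5 at the transition state of the methyl member, 2.47 Å, and C4-C6, 2.48 Å, are about the same. The hydrogen member shows 2.47 Å for C7-C5 and 2.44 Å for C4-C6 at the transition state of the hydrogen member.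

Then compare C4-C6 across the pair: C4-C6 at the transition state of the methyl member, 2.48 Å, is longer than that bond at the transition state of the hydrogen member, 2.44 Å. How evenly do the two bonds form? Here the synchronicity at the transition state of the hydrogen member, 0.92, is larger than that at the transition state of the methyl member, 0.86. And where on the path do these saddle points lie? In the calculation, the transition state is early in both members.

Where does each reaction end? For the two products, the reaction energy in electronic energy between the separate, relaxed molecules of the two sides at ωB97M-V/def2-TZVP//B3LYP-D3(BJ)/def2-SVP in the gas phase for the hydrogen member, -93.0 kcal/mol, is higher than that for the methyl member, -94.7 kcal/mol.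

Last, return to the barriers, where the barrier in electronic energy above the separated molecules at B3LYP-D3(BJ)/def2-SVP in the gas phase for the methyl member, 6.9 kcal/mol, is lower than that for the hydrogen member, 10.0 kcal/mol.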